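`C/[N:8]=[N+:1](\C)[N-:4]c1cc(F)cc(F)c1.Br[C:2]#[CH:3]>>C[N:8]1[N:1](C)[N:4](c2cc(F)cc(F)c2)[CH:3]=[C:2]1Br`

`C/[N:8]=[N+:1](\C)[N-:4]C(=O)C(F)(F)F.Br[C:2]#[CH:3]>>C[N:8]1[N:1](C)[N:4](C(=O)C(F)(F)F)[CH:3]=[C:2]1Br`

Each of the two reactions drawn here, read from left to right, is a 1,3-dipolar cycloaddition of an azimine to an alkyne.

In the 3,5-difluorophenyl member and the trifluoroacetyl member alike, the alkyne is the same molecule, with a bromine on C2 and a hydrogen on C3. The azimine has the same three-nitrogen chain in both, running N8, N1, N4. A methyl group stands on N8 and another on N1; N1 carries the formal positive charge and N4 the formal negative charge. In both members two bonds form, N8-C2 and N4-C3, and no bond breaks as drawn. N8-N1 drops to a single bond, and C2-C3, a triple bond in the alkyne, is a double bond in the product.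

The one group that is changed stands on N4, an atom that gains a bond, and so sits directly on a reacting atom. In the 3,5-difluorophenyl member, N4 is bonded to a carbon of a benzene ring that has two fluorines, each meta to that carbon. In the trifluoroacetyl member, N4 is bonded to a carbonyl carbon, which also bears a trifluoromethyl group. Each product is an uncharged five-membered ring of N8, N1, N4, C3 and C2. The ring has methyl groups on N8 and N1, a bromine on C2, a hydrogen on C3, and the changed group on N4.

Electronic energy and the gas phase apply to every barrier here; at 1.0 kcal/mol or less a gap counts as too close to call; the geometries come from B3LYP-D3(BJ)/def2-SVP for both levels; for either member a barrier is the height above the separated molecules.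

At B3LYP/def2-SVP, the 3,5-difluorophenyl member has a barrier of 20.5 kcal/mol and the trifluoroacetyl member one of 14.7 kcal/mol; the trifluoroacetyl member's is the lower by 5.8 kcal/mol.

The 3,5-difluorophenyl member's barrier stands at 11.1 kcal/mol and the trifluoroacetyl member's at 5.9 kcal/mol at B3LYP-D3(BJ)/def2-SVP: the trifluoroacetyl member has the lower barrier, by 5.2 kcal/mol.

From B3LYP/def2-SVP to B3LYP-D3(BJ)/def2-SVP the 3,5-difluorophenyl member's barrier moves by -9.4 kcal/mol and the trifluoroacetyl member's by -8.8 kcal/mol; the gap between the two, counted as the trifluoroacetyl member's barrier less the 3,5-difluorophenyl member's, changes from -5.8 kcal/mol to -5.2 kcal/mol, by 0.6 kcal/mol.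

For the 354 pairs counted in this class, which 297 reactions make up, 8.6 kcal/mol is the median size of a barrier's move and 0.4 kcal/mol that of a gap's; eight of ten gaps move by 0.8 kcal/mol or less; 214 of the pairs have a gap that is called at B3LYP/def2-SVP: at B3LYP-D3(BJ)/def2-SVP the order is kept in 196 of these, turned round in 2 and too close to call in 16; this pair is one of those counted.

Where a further pair of the class comes in, the gap at B3LYP/def2-SVP carries over to B3LYP-D3(BJ)/def2-SVP as it is, within 0.8 kcal/mol in eight cases of ten; against a gap's 0.4 kcal/mol, a barrier's own median move is 8.6 kcal/mol: twice as much or more; these numbers are on the change of level alone, not on how true either level is.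

The gap of this pair moves by 0.6 kcal/mol, which lies within the 0.8 kcal/mol that covers eight cases of ten; the order of the two holds, with the trifluoroacetyl member the lower at B3LYP/def2-SVP as at B3LYP-D3(BJ)/def2-SVP.

How often such an estimate holds was counted on some computed cases of the class; for further cases it may hold less often.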